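The bonds to be made and broken are named by the atom labels of the reaction `COc1cccc([C:8]#[N+:6][CH-:7]/[C:5](C)=[N:3]/C)c1>>COc1cccc(-[c:8]2[n:3](C)[c:5](C)[cH:7][n:6]2)c1`. The step drawn here, read from left to right, is a ring closure of a C-imidoyl nitrile ylide to an imidazole. The one new bond is C8-N3, and as drawn no bond breaks: the other three changes, at C8-N6, C7-C5 and C5-N3, are changes of order between atoms that stay bonded to each other. Reactant and product carry the same atoms. The reactant is an open chain of five heavy atoms, running C8, N6, C7, C5, N3. C8, the carbon end of the chain, carries a benzene ring and is joined to N6 by a triple bond. The benzene ring bears a methoxy group meta to the carbon attached to C8. N6 has two neighbours, C8 and C7, and bears the formal positive charge. C7 bears the formal negative charge and one hydrogen. C5 carries a methyl group and is joined to C7 by a single bond and to N3 by a double bond. N3, the nitrogen end of the chain, carries a methyl group and no hydrogen. The two ends of the chain are C8 and N3, so a bond between them closes a ring of five atoms. That ring is what is new in the product, an imidazole with both formal charges gone. Written with localised bonds, it has C7-C5 risen to a double bond, C5-N3 dropped to a single bond and C8-N6 dropped to a double bond. C8 now bears the benzene ring and two ring nitrogens, N3 is bonded to C8, C5 and its methyl group, and N6 has no substituent.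

In this class one molecule passes through the saddle point; level, geometries and harmonic frequencies: B3LYP-D3(BJ)/def2-SVP; an ideal gas, 298.15 K, 1 atm; barriers count from the reactant at its lowest located minimum. A Gibbs free energy of activation adds to the electronic barrier the changes in zero-point energy, thermal enthalpy and, times minus the temperature, entropy. In electronic energy 1.3 kcal/mol, in free energy 1.9 kcal/mol: this reaction's correction comes to +0.6 kcal/mol. One molecule keeps its translation and nearly all its rotation: the entropy term alone comes to +1.4 kcal/mol. Over 43 counted reactions of the class: a median of +0.7 kcal/mol, +0.2 kcal/mol to +1.1 kcal/mol for four in five; here it lies inside that range. What to try on a further reaction of the class: add 0.7 kcal/mol, allow a margin of 0.5 kcal/mol; at least four cases in five stayed inside that. This reaction's own sum, 2.0 kcal/mol, misses the computed 1.9 kcal/mol by 0.1 kcal/mol: inside the margin.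

How often such an estimate holds was counted on some computed cases of the class; for further cases it may hold less often.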